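For the step `Fc1ccccc1[C:9]#[N+:1][S-:6].C[C:4]#[C:7]CO>>C[c:4]1[c:9](-c2ccccc2F)[n:1][s:6][c:7]1CO`, which bonds change, what barrier do two kinds of calculation give, where does the step stand among its class, and what is to be allowed for on a next step of that class?

Two bonds form, C9-C4 and S6-C7, and no bond breaks outright; C9-N1 and C4-C7, both triple bonds as drawn, remain between the same atoms and each becomes a bond of a new ring. As drawn, from left to right, this step is a 1,3-dipolar cycloaddition of a nitrile sulfide to an alkyne.

The first reactant, `Fc1ccccc1[C:9]#[N+:1][S-:6]`, offers a chain of three atoms, C9, N1 and S6. C9 is triple-bonded to N1, N1 carries the formal positive charge, and S6, at the end of the chain, carries the formal negative charge and is bonded to N1 alone. On its other side C9 bears a benzene ring, and that ring has a fluorine atom on the carbon next to the one bonded to C9. The second reactant, `C[C:4]#[C:7]CO`, is an alkyne whose triple bond lies inside the carbon chain. C4 bears a methyl group and C7 bears a hydroxymethyl group, so neither alkyne carbon carries a hydrogen. The hydroxyl group stands one carbon away from C7 and takes no part in the bond changes. The ends of the chain meet the ends of the alkyne in one particular way: C9 bonds to the methyl-bearing C4, and S6 bonds to the hydroxymethyl-bearing C7. What is new in the product, `C[c:4]1[c:9](-c2ccccc2F)[n:1][s:6][c:7]1CO`, is a five-membered ring of C9, N1, S6, C7 and C4, and the formal charges on N1 and S6 are gone.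

Both barriers are electronic energies in the gas phase, counted from the separated molecules, on geometries from B3LYP-D3(BJ)/def2-SVP. 8.1 kcal/mol at B3LYP-D3(BJ)/def2-SVP, 11.9 kcal/mol at ωB97M-V/def2-TZVP: this step's barrier moves by +3.8 kcal/mol between the two. In its class, 298 steps computed alike, the same change comes to +3.9 kcal/mol in the median and to between +3.2 kcal/mol and +5.3 kcal/mol in eight of ten: this step lies inside that span. The barrier at B3LYP-D3(BJ)/def2-SVP with the class's median added came within 1.4 kcal/mol of the barrier at ωB97M-V/def2-TZVP in eight of ten or more of these steps: allow for as much on a next step of the class. Held against this step: the sum, 12.0 kcal/mol, lies 0.1 kcal/mol from the barrier at ωB97M-V/def2-TZVP, 11.9 kcal/mol: inside the allowance.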